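`CO[C:5]1=[CH:3][CH:2]=[CH:10][CH2:9][S:8](=O)(=O)[CH2:6]1`

Two methylene carbons, C6 and C9, flank the sulfonyl sulfur S8, and the carbon next to C6, C5, carries a methoxy group: `CO[C:5]1=[CH:3][CH:2]=[CH:10][CH2:9][S:8](=O)(=O)[CH2:6]1>>CO[C:5](/[CH:3]=[CH:2]\[CH:10]=[CH2:9])=[CH2:6].O=[S:8]=O`. As drawn, from left to right, this step is a cheletropic loss of sulfur dioxide from a 2,7-dihydrothiepine 1,1-dioxide to a hexa-1,3,5-triene whose middle double bond is cis along the chain. The reactant `CO[C:5]1=[CH:3][CH:2]=[CH:10][CH2:9][S:8](=O)(=O)[CH2:6]1` is a seven-membered ring of six carbons and one sulfur, and going round from C5 it runs through C3, C2, C10, C9, S8 and C6 back to C5. Its two carbon-carbon double bonds are C3-C5 and C2-C10, joined through the single bond C2-C3. C2, C3 and C10 each bear one hydrogen, C6 and C9 bear two each, and S8 bears two oxygens beside its two ring carbons. The bonds that break are C9-S8 and C6-S8, which opens the ring at both sides of the sulfur and releases it with its two oxygens as sulfur dioxide, `O=S=O`. C9-C10, C2-C3 and C5-C6 each rise to a double bond, while C10-C2 and C3-C5 each drop to a single bond. The new molecule `[CH2:9]=[CH:10]/[CH:2]=[CH:3]\[C:5](=[CH2:6])OC` is an open chain of six carbons with methylene ends at C9 and C6, and C5 now bears its methoxy group on the double bond to C6.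

One level throughout, B3LYP-D3(BJ)/def2-SVP, geometries and harmonic frequencies included; 298.15 K, an ideal gas at 1 atm; in this class one molecule passes through the saddle point; each barrier is taken from the reactant at its lowest located minimum. The Gibbs free energy of activation is the electronic barrier plus the changes in zero-point energy and thermal enthalpy, plus the entropy term, which is minus the temperature times the change in entropy. The electronic barrier of this step, 17.4 kcal/mol, becomes 14.6 kcal/mol in free energy: the correction amounts to -2.8 kcal/mol. -0.9 kcal/mol is the entropy term by itself: translation and nearly all rotation of the single molecule carry through to the saddle point unchanged. Among 109 steps of this class the correction runs from -4.7 kcal/mol to -3.1 kcal/mol in four cases of five, with -4.0 kcal/mol as its median; the step told here lies over that range. A margin of 0.9 kcal/mol around the electronic barrier less 4.0 kcal/mol took in at least four in five of these steps: keep it for a further step. Checked on this step itself: 13.4 kcal/mol from the rule, 14.6 kcal/mol from the calculation, a distance of 1.2 kcal/mol, outside the margin. With the geometries unchanged, a better level, ωB97M-V/def2-TZVP, gives this step an electronic barrier of 34.6 kcal/mol.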